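`CO[C:8]1=[C:2](C=O)[CH2:9][N:3]=[N:1][CH2:4]1>>CO[C:8]([C:2](C=O)=[CH2:9])=[CH2:4].[N:3]#[N:1]`

`CO[C:8]1=[C:2](Cl)[CH2:9][N:3]=[N:1][CH2:4]1>>CO[C:8]([C:2](Cl)=[CH2:9])=[CH2:4].[N:3]#[N:1]`

Each of the two reactions drawn here, read from left to right, is a retro-Diels-Alder loss of dinitrogen from a 3,6-dihydropyridazine to a diene.

The single change between the two structures stands on C2: the formyl member carries a formyl group at that atom, the chloro member a chlorine atom. Everything else in the drawings is common to both. Each reactant is a six-membered ring holding two adjacent nitrogen atoms. Around the ring the atoms run C8, C2, C9, N3, N1, C4, with C2-C8 and N1-N3 drawn as double bonds. C8 bears a methoxy group, and C9 and C4 are methylene carbons, each bound to one nitrogen. In both reactions C9-N3 and C4-N1 break, and no atoms that were apart become joined. N1-N3 rises to a triple bond. C9-C2 rises to a double bond, C8-C4 rises to a double bond, and C2-C8 drops to a single bond. C2 itself holds no bond to nitrogen, and it stands directly next to C9, which does; C8 stands between C2 and C4. The products are dinitrogen and an open-chain diene whose four carbons run C9, C2, C8, C4, with the formyl group or the chlorine atom on C2 and the methoxy group on C8.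

Both levels are asked on one set of geometries, optimised at B3LYP-D3(BJ)/def2-SVP; a gap is called only where it is larger than 1.0 kcal/mol; the kind of energy and the medium stay the same throughout: electronic energy, in the gas phase; either member's barrier starts from the reactant at its lowest located minimum.

The formyl member comes to a barrier of 9.5 kcal/mol at B3LYP-D3(BJ)/def2-SVP, the chloro member to one of 11.3 kcal/mol; the gap is 1.8 kcal/mol, and the lower barrier is the formyl member's.

The formyl member's barrier stands at 8.1 kcal/mol and the chloro member's at 8.6 kcal/mol at B3LYP-D3(BJ)/def2-TZVP, a gap of 0.5 kcal/mol: too close to call.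

Between B3LYP-D3(BJ)/def2-SVP and B3LYP-D3(BJ)/def2-TZVP the two barriers move by -1.4 kcal/mol (the formyl member) and -2.7 kcal/mol (the chloro member); the gap between the two, counted as the chloro member's barrier less the formyl member's, changes from +1.8 kcal/mol to +0.5 kcal/mol, by 1.3 kcal/mol.

With 315 pairs of 253 reactions of this class counted, barriers move by 1.6 kcal/mol in the median, gaps by 0.3 kcal/mol, each taken without its sign; in eight of ten pairs the gap moves by 0.7 kcal/mol at most; where the gap is called at B3LYP-D3(BJ)/def2-SVP, in 144 pairs, the order holds at B3LYP-D3(BJ)/def2-TZVP in 123, turns in none and is too close to call in 21; this pair is among those counted.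

Where a further pair of the class comes in, the gap at B3LYP-D3(BJ)/def2-SVP carries over to B3LYP-D3(BJ)/def2-TZVP as it is, within 0.7 kcal/mol in eight cases of ten; a barrier by itself moves by 1.6 kcal/mol in the median, at least twice as far as a gap (0.3 kcal/mol); these numbers are on the change of level alone, not on how true either level is.

Here the gap moves by 1.3 kcal/mol and so lies beyond the 0.7 kcal/mol that eight of ten keep; the pair's order, called at B3LYP-D3(BJ)/def2-SVP, comes too close to call at B3LYP-D3(BJ)/def2-TZVP.

How often such an estimate holds was counted on some computed cases of the class; for further cases it may hold less often.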